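Notes to self on this step, bonds in hand: in `C=[C:5]([CH:6]=O)[C:9](C)(C)[OH:1]>>C=[C:5]=[C:9](C)C.O=[CH:6][OH:1]` the C6-O1 bond forms, C5-C6 and C9-O1 break, and C9-C5 rises to a double bond. Reading the reactant again: C5 holds the methylene end, the formyl carbon C6 and C9, while C9 holds two methyl groups and the hydroxyl oxygen O1. So the hydroxyl group crosses from C9 to C6, and the formyl carbon leaves C5. One molecule goes in and two come out, the allene `C=[C:5]=[C:9](C)C` and formic acid `O=[CH:6][OH:1]`. O1 carries its hydrogen on both sides of the arrow. At the saddle point the reacting atoms C5, C6, O1 and C9 form a ring of four atoms.

Keep in mind where the geometries come from: the saddle point and the minima on both sides were optimised at B3LYP-D3(BJ)/def2-SVP. Every other level in these notes is a single point on those geometries.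

Open questions: how high is the saddle point at the level of its own geometry, what separates the two ends of the path, and how far do those numbers differ from level to level?

Bookkeeping for everything below: energies are given in electronic energy at B3LYP-D3(BJ)/def2-SVP in the gas phase, unless something else is named, and a barrier is counted from the minimum at the reactant end of the path. For the starting point, the calculation gives a barrier in electronic energy above the minimum at the reactant end of the path at B3LYP-D3(BJ)/def2-SVP in the gas phase that comes to 61.4 kcal/mol. Between the two ends of the path it has a reaction energy in electronic energy between the minima at the two ends of the path at B3LYP-D3(BJ)/def2-SVP in the gas phase that comes to 9.3 kcal/mol.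

Now the single points on those geometries, beginning with the level that keeps the basis set of the geometry. What comes out for the saddle point? On those geometries there is a barrier in electronic energy above the minimum at the reactant end of the path at B3LYP/def2-SVP//B3LYP-D3(BJ)/def2-SVP in the gas phase that comes to 61.2 kcal/mol. For the ends of the path, the same geometries carry a reaction energy in electronic energy between the minima at the two ends of the path at B3LYP/def2-SVP//B3LYP-D3(BJ)/def2-SVP in the gas phase that comes to 7.3 kcal/mol. Going from B3LYP-D3(BJ)/def2-SVP to B3LYP/def2-SVP//B3LYP-D3(BJ)/def2-SVP, in electronic energy in the gas phase, moves the barrier, counted from the minimum at the reactant end of the path, by 0.2 kcal/mol, which counts as about the same.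

Next comes a level with a new functional and a new basis set. Same two questions. Here the saddle point stands at a barrier in electronic energy above the minimum at the reactant end of the path at M06-2X/def2-TZVP//B3LYP-D3(BJ)/def2-SVP in the gas phase that comes to 68.3 kcal/mol. The ends of the path come out with a reaction energy in electronic energy between the minima at the two ends of the path at M06-2X/def2-TZVP//B3LYP-D3(BJ)/def2-SVP in the gas phase that comes to 10.1 kcal/mol. Going from B3LYP-D3(BJ)/def2-SVP to M06-2X/def2-TZVP//B3LYP-D3(BJ)/def2-SVP, in electronic energy in the gas phase, raises the barrier, counted from the minimum at the reactant end of the path, by 6.9 kcal/mol.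

Last on my list is the level with that same basis set and another functional. The saddle point now shows a barrier in electronic energy above the minimum at the reactant end of the path at ωB97M-V/def2-TZVP//B3LYP-D3(BJ)/def2-SVP in the gas phase that comes to 65.4 kcal/mol. For the two ends, the same geometries carry a reaction energy in electronic energy between the minima at the two ends of the path at ωB97M-V/def2-TZVP//B3LYP-D3(BJ)/def2-SVP in the gas phase that comes to 11.0 kcal/mol. Going from B3LYP-D3(BJ)/def2-SVP to ωB97M-V/def2-TZVP//B3LYP-D3(BJ)/def2-SVP, in electronic energy in the gas phase, raises the barrier, counted from the minimum at the reactant end of the path, by 4.0 kcal/mol.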